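`FC(F)[CH2:4][OH:1].CC(C)OC[CH:8]=[O:6]`

Let us start with what sits around the reacting atoms. On the left, C4 carries the hydroxyl oxygen O1, with H1 on it, and also H4, and its neighbour is a carbon bearing two fluorines. On the right, C8 is the carbon of an aldehyde, double-bonded to O6, and its neighbour is a methylene joined through an ether oxygen to an isopropyl group. Written out, the step is `FC(F)[CH2:4][OH:1].CC(C)OC[CH:8]=[O:6]>>FC(F)[CH:4]=[O:1].CC(C)OC[CH2:8][OH:6]`.

As drawn, from left to right, this step is an uncatalysed transfer of two hydrogens from an alcohol to a carbonyl group.

Two bonds form, H4-C8 and H1-O6, and two break, H4-C4 and O1-H1. C4-O1 gains double-bond character, and C8-O6 drops to a single bond.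

What should we expect from the drawing alone? The forecaster reasoned that the step should be hard because two hydrogens would have to move at once with no metal or base to stage them. The forecaster argued that the difluoromethyl group would pull electron density away from C4 and make it a poor hydride donor. It reasoned that the alkoxymethyl group would keep C8 reasonably electrophilic. For the energy of the step, the forecaster argued that a carbonyl next to the two fluorines should be destabilised and that the ether aldehyde should suffer far less. It concluded that the step should cost energy.

Now we need a common footing. The setting, unless another is named: electronic energy, ωB97M-V/def2-TZVP//B3LYP-D3(BJ)/def2-SVP, the gas phase, with a barrier measured from the separated molecules.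

On that footing we have a barrier that comes to 29.9 kcal/mol above the separated molecules, in electronic energy at ωB97M-V/def2-TZVP//B3LYP-D3(BJ)/def2-SVP in the gas phase. The blind forecast of 37.0 kcal/mol for the barrier in electronic energy above the separated molecules at ωB97M-V/def2-TZVP//B3LYP-D3(BJ)/def2-SVP in the gas phase proved 7.1 kcal/mol too high.

Where else can the count begin? The other starting point on the board is the complex that the two molecules form. From there we have a barrier that comes to 37.1 kcal/mol above the complex of the two partners, in electronic energy at ωB97M-V/def2-TZVP//B3LYP-D3(BJ)/def2-SVP in the gas phase.

Let us ask the same question at the level of the geometries. Counted from the complex of the two partners the barrier in electronic energy at B3LYP-D3(BJ)/def2-SVP in the gas phase is 12.8 kcal/mol higher than counted from the separated molecules. The depth of the complex is no sharp number here: in a double-zeta basis close partners borrow each other's basis functions, and that lowers both the complex and the transition state by a few kcal/mol against the separated molecules.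

Now we hold the structures still and change only the method. With the saddle point and the minima on both sides kept as optimised at B3LYP-D3(BJ)/def2-SVP, the barrier in electronic energy above the separated molecules in the gas phase comes to 18.9 kcal/mol at B3LYP-D3(BJ)/def2-SVP, 27.4 kcal/mol at B3LYP/6-31G(d), 28.8 kcal/mol at M06-2X/def2-TZVP, 29.5 kcal/mol at ωB97X-D/6-311+G(d,p) and 29.9 kcal/mol at ωB97M-V/def2-TZVP.

Let us take the methods one at a time. To begin, going from B3LYP-D3(BJ)/def2-SVP to B3LYP/6-31G(d)//B3LYP-D3(BJ)/def2-SVP, in electronic energy in the gas phase, raises the barrier, counted from the separated molecules, by 8.5 kcal/mol. Next, going from B3LYP-D3(BJ)/def2-SVP to M06-2X/def2-TZVP//B3LYP-D3(BJ)/def2-SVP, in electronic energy in the gas phase, raises the barrier, counted from the separated molecules, by 9.9 kcal/mol. Then, going from B3LYP-D3(BJ)/def2-SVP to ωB97X-D/6-311+G(d,p)//B3LYP-D3(BJ)/def2-SVP, in electronic energy in the gas phase, raises the barrier, counted from the separated molecules, by 10.6 kcal/mol.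

Last come two solvents, each as a continuum, with two models apiece. For the polar one, at B3LYP-D3(BJ)/def2-SVP, in electronic energy, a conductor-like polarizable continuum model of acetonitrile in place of the gas phase raises the barrier, counted from the separated molecules, by 3.1 kcal/mol. Its second model tells us that at B3LYP-D3(BJ)/def2-SVP, in electronic energy, the SMD (solvation model based on density) continuum model of acetonitrile in place of the gas phase raises the barrier, counted from the separated molecules, by 2.3 kcal/mol. Turning to the other solvent, at B3LYP-D3(BJ)/def2-SVP, in electronic energy, a conductor-like polarizable continuum model of toluene in place of the gas phase raises the barrier, counted from the separated molecules, by 1.8 kcal/mol. Its second model tells us that at B3LYP-D3(BJ)/def2-SVP, in electronic energy, the SMD (solvation model based on density) continuum model of toluene in place of the gas phase raises the barrier, counted from the separated molecules, by 1.3 kcal/mol.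

Where does the step lead? We find a reaction energy that comes to 4.2 kcal/mol between the separate, relaxed molecules of the two sides, in electronic energy at ωB97M-V/def2-TZVP//B3LYP-D3(BJ)/def2-SVP in the gas phase. The blind forecast of 6.0 kcal/mol for the reaction energy in electronic energy between the separate, relaxed molecules of the two sides at ωB97M-V/def2-TZVP//B3LYP-D3(BJ)/def2-SVP in the gas phase proved 1.8 kcal/mol too high, which counts as a hit. We also find a reaction energy that comes to 10.5 kcal/mol between the minima at the two ends of the path, in electronic energy at ωB97M-V/def2-TZVP//B3LYP-D3(BJ)/def2-SVP in the gas phase. We finally have a reaction energy that comes to 11.7 kcal/mol between the minima at the two ends of the path, in electronic energy at B3LYP-D3(BJ)/def2-SVP in the gas phase.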